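The forecaster thought first of a tight ring of reacting atoms. It reasoned that such an arrangement should be costly. I keep that in mind and read the structures for myself.

The reactant is `N[C:4](=O)[CH2:6][C:3](=O)[O:8]O`. C6 is the methylene carbon. It sits between two carbonyl carbons, C4 and C3. C4 carries the amino group. C3 carries O8, and O8 carries a hydroxyl oxygen. The products are `O=[C:3]=[CH2:6]` and `N[C:4](=O)[O:8]O`. So I list the changes. C4-O8 forms. C6-C4 breaks. C3-O8 breaks. C6-C3 rises to a double bond. The four reacting atoms are C4, C6, C3 and O8.

Now the rest of the forecast. The forecaster argued that the amino group should feed electron density into the carbonyl at C4, so that attack by O8 would be harder. It reasoned that making the cumulated double bond should cost energy as well. It thought that the peroxide oxygen could serve both as nucleophile and as leaving group, which would take something off the cost. Weighing these, the forecaster expected a high barrier. The forecaster expected the new bond to C4 to be fairly advanced at the saddle point. It reasoned that C4 would have to become nearly tetrahedral before the methylene carbon could let go. The forecaster pictured the bond from C4 to the methylene carbon as strongly stretched. From the advanced bond formation and the energy cost, it concluded that the transition state would be late.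

Bond orders (Wiberg, IAO basis) and IAO charges are ours, at B3LYP-D3(BJ)/def2-SVP on the geometries of the RGD1 data set. The saddle point and the energies are that set's own: electronic energies at B3LYP-D3/TZVP in the gas phase, each side as the set optimised it, each molecule on its own. The set assigned the saddle point to this reaction with a trained classifier, and it reports no path followed from it at a DFT level.

I take the geometry bond by bond. For the new bond, the optimised saddle point has a C4-O8 distance of 1.70 Å at the transition state. On that distance, the forecast of 1.75 Å for C4-O8 is 0.05 Å longer than the calculated value and counts as a hit. Next the carbon-carbon bond that is given up. Here I find a C6-C4 distance of 1.74 Å. The forecast of 2.10 Å for C6-C4 is 0.36 Å longer than the calculated value. The third distance in the ring is the old bond of O8, and the structure shows a C3-O8 distance of 2.20 Å.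

Lengths are one measure. Bond orders are another. In the ring I read C4-O8 with a bond order of 0.54 and C6-C4 with a bond order of 0.63. The remaining pair is C3-O8 with a bond order of 0.20 and C6-C3 with a bond order of 1.26.

How far has each bond come? For the two bonds at C4: C4-O8 has made 53% of its change in bond order, and C6-C4 has made 35% of its change in bond order. For the bond that O8 gives up, C3-O8 has made 81% of its change in bond order. Over the set, the three forming and breaking bonds have made 56% of their change in bond order on average. That brings me to the place of the saddle point between the two sides: the blind forecast that the transition state would be late does not hold: this is a central transition state.

Now the energies. Between reactant and products the calculation gives a reaction energy of 30.3 kcal/mol. For the way back there is a 40.6 kcal/mol reverse barrier above the separate products. In the forward direction the step has a barrier above the reactant that comes to 70.9 kcal/mol. Against that height, the blind forecast of 48.0 kcal/mol for the barrier lies 22.9 kcal/mol under the calculated value.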